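Two groups frame the reacting atoms in `CC(=O)N(C)c1cccc[c:9]1-[c:8]1[n:6][o:2][c:1](=O)[o:7]1>>CC(=O)N(C)c1cccc[c:9]1[N:6]=[C:8]=[O:7].O=[C:1]=[O:2]`. C8 belongs to a five-membered ring with N6, O2, C1 and O7, and it carries the aryl ring through C9. C1 bears a carbonyl oxygen outside that ring, and the ring carbon next to C9 carries an amide nitrogen with a methyl and an acetyl group. Comparing the two sides of the drawing, one bond forms, C9-N6, and three break: C9-C8, N6-O2 and C1-O7. C8-O7 rises to a double bond, and so does O2-C1. The atoms C1 and O2 leave in `O=C=O`, while N6, C8 and O7 end up as the isocyanate group of `CC(=O)N(C)c1ccccc1N=C=O`.

The step drawn here, read from left to right, is a loss of carbon dioxide from a dioxazolone to an isocyanate (the Lossen type).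

How high is the saddle point between these two ends? And what happens to that figure when the energy method changes, or when a continuum surrounds the molecule? The barrier of one saddle point can be quoted as several numbers, all of them correct, so the convention comes before any value. Barriers are counted from the reactant at its lowest located minimum; unless something else is named they are given in electronic energy, in the gas phase, at ωB97M-V/def2-TZVP//B3LYP-D3(BJ)/def2-SVP. For this saddle point, the calculation arrives at a barrier in electronic energy above the reactant at its lowest located minimum at ωB97M-V/def2-TZVP//B3LYP-D3(BJ)/def2-SVP in the gas phase that comes to 44.5 kcal/mol.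

The next question keeps the structures fixed and varies only the method used for their energies. On the geometries optimised at B3LYP-D3(BJ)/def2-SVP, the saddle point's and those of the minima on both sides, the barrier in electronic energy above the reactant at its lowest located minimum in the gas phase comes to 40.1 kcal/mol at B3LYP-D3(BJ)/def2-SVP, 46.2 kcal/mol at M06-2X/6-311+G(d,p), 50.9 kcal/mol at M06-2X/6-31G(d) and 44.5 kcal/mol at ωB97M-V/def2-TZVP. Read against the level of the optimisation, in electronic energy in the gas phase, the change from B3LYP-D3(BJ)/def2-SVP to M06-2X/6-311+G(d,p)//B3LYP-D3(BJ)/def2-SVP raises the barrier, counted from the reactant at its lowest located minimum, by 6.1 kcal/mol. The companion entry is a shift as well: in electronic energy in the gas phase, the change from B3LYP-D3(BJ)/def2-SVP to M06-2X/6-31G(d)//B3LYP-D3(BJ)/def2-SVP raises the barrier, counted from the reactant at its lowest located minimum, by 10.8 kcal/mol.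

Continuum treatments of two solvents come last. The first solvent has two entries: going from the gas phase to a conductor-like polarizable continuum model of acetonitrile at B3LYP-D3(BJ)/def2-SVP, in electronic energy, moves the barrier, counted from the reactant at its lowest located minimum, by 0.1 kcal/mol, which counts as about the same, and going from the gas phase to the SMD (solvation model based on density) continuum model of acetonitrile at B3LYP-D3(BJ)/def2-SVP, in electronic energy, moves the barrier, counted from the reactant at its lowest located minimum, by 0.4 kcal/mol, which counts as about the same. The second solvent also has two: going from the gas phase to a conductor-like polarizable continuum model of toluene at B3LYP-D3(BJ)/def2-SVP, in electronic energy, moves the barrier, counted from the reactant at its lowest located minimum, by 0.1 kcal/mol, which counts as about the same, and going from the gas phase to the SMD (solvation model based on density) continuum model of toluene at B3LYP-D3(BJ)/def2-SVP, in electronic energy, moves the barrier, counted from the reactant at its lowest located minimum, by 0.0 kcal/mol, which counts as about the same.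

Where, then, does the step lead once the ring has come apart? The step shows a reaction energy of -48.5 kcal/mol in electronic energy between the minima at the two ends of the path at B3LYP-D3(BJ)/def2-SVP in the gas phase. The same path has a reaction energy of -43.4 kcal/mol in electronic energy between the minima at the two ends of the path at ωB97M-V/def2-TZVP//B3LYP-D3(BJ)/def2-SVP in the gas phase.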